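A benzene ring carrying cyano and chloro groups is joined through an ether oxygen to a six-membered pyridone ring in compound P, `FC(F)(c1ccn([CH2:5][C:8]([NH:7][c:2]2[nH:3]nc[n:1]2)=[O:4])c(=[O:6])c1Oc1cc(C#N)cc(Cl)c1)F`, and the methylene C5 leads from the ring nitrogen to the carbonyl carbon C8, whose neighbour N7 carries H7 and, through C2, a five-membered triazole ring. In compound Q, `[NH:13]([c:10]1nn2c(-c3ccc(OC)cc3)cccc2n1)[C:15]([C:16]1([CH3:11])CC1)=[O:14]`, a methoxyphenyl ring sits on a six-membered ring fused to a five-membered ring, and C10 of the five-membered ring carries N13, which bears H13 and the carbonyl carbon C15. A neural network potential named OrbMol v2 supplied both energies and geometries. Both amides place the carbonyl carbon on a nitrogen that holds one hydrogen and a carbon of a five-membered ring, flanked there by two ring nitrogens. Each shows a turn around the carbon-nitrogen bond in an N-aryl amide. At the carbonyl carbon the two part: C8 carries the methylene C5, while C15 carries C16, a cyclopropane carbon bearing the methyl group C11. The molecules differ in more than the groups next to the axis. In compound P the triazole holds H3 on a ring nitrogen bonded to C2, and O6 is the carbonyl oxygen of the pyridone ring. Gas-phase electronic energy is meant, counted from the starting form. The first rotation meets a 16.1 kcal/mol barrier for compound P. Each barrier comes from one starting conformer only. The step of compound P ends 3.6 kcal/mol above its start, which leaves a barrier of 12.5 kcal/mol for the way back of compound P. The side of O4 of compound P is held by C2 in the starting form and by H7 in the final form. The torsion O4-C8-N7-H7 of compound P goes from about -175° in the starting form to 59° at the top of the barrier and to about 5° in the final form. The dihedral angle O4-C8-N7-C2 of compound P reads -63° at the top of the barrier, against about 0° in the starting form and about -165° in the final form. At the top of the barrier both groups on N7 of compound P lean toward O4, one on each face of the carbonyl plane. C8-N7 of compound P moves from 1.35 Å through 1.44 Å at the top of the barrier to 1.36 Å, and at the top of the barrier the total of the bond angles around N7 of compound P comes to about 330°; it is 360° in the starting form and 360° in the final form. C8-O4 of compound P goes from 1.21 Å in the starting form to 1.20 Å at the top of the barrier and to 1.21 Å in the final form, while C8-C5 of compound P stays at 1.53 Å throughout. A turn about N7-C2 of compound P comes with the motion: the tilt about N7-C2, counted from flat, of compound P is about 5° in the starting form, about 40° at the top of the barrier and about 45° in the final form. At the top of the barrier H3···O6 of compound P comes to 1.9 Å; it is 4.7 Å in the starting form and 1.9 Å in the final form. OrbMol v2 mimics ωB97M-V in def2-TZVPD. Rotation in the other amide requires a barrier of 8.9 kcal/mol for compound Q. The second minimum of compound Q sits 1.4 kcal/mol above the first, giving 7.5 kcal/mol for the reverse step of compound Q. H13 and C10 of compound Q trade places: H13 is on the side of O14 in the starting form, C10 in the final form. In the starting form the dihedral angle O14-C15-N13-H13 of compound Q is about 0°, at the top of the barrier 76°, in the final form about 170°. The torsion angle O14-C15-N13-C10 of compound Q reads -55° at the top of the barrier, against about 160° in the starting form and about 0° in the final form. At the top of the barrier both groups on N13 of compound Q lean toward O14, one on each face of the carbonyl plane. C15-N13 of compound Q goes from 1.39 Å in the starting form to 1.45 Å at the top of the barrier and to 1.38 Å in the final form, and the sum of the three bond angles at N13 of compound Q moves from 358° through about 340° at the top of the barrier to 359°. C15-O14 of compound Q reads 1.20 Å at the top of the barrier, against 1.21 Å in the starting form and 1.21 Å in the final form, while at the top of the barrier C15-C16 of compound Q comes to 1.48 Å; it is 1.50 Å in the starting form and 1.50 Å in the final form. The group joined through C10-N13 of compound Q turns as well. Each molecule has one located saddle point here, and others may exist. A turn about C15-C16 of compound Q comes with the motion: at the top of the barrier the dihedral angle N13-C15-C16-C11 of compound Q comes to 176°; it is about -60° in the starting form and about 180° in the final form. From compound Q to compound P the barrier goes up by 7.2 kcal/mol.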